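`C[C-:3]([CH:5]=[CH2:1])[N+:8]#[C:2]C1CCCC1`

Take the reactant as you find it on the board. What sits on C3? A methyl group, a vinyl group and N8, and C3 bears the formal negative charge. The vinyl group is made up of C5, bonded to C3, and C1, the methylene end, with a double bond between them. What sits on N8? It bears the formal positive charge, and besides C3 it is joined to C2 by a triple bond. C2 in turn carries a cyclopentyl ring, which stays as it is in the drawing.

Here is the step as drawn: `C[C-:3]([CH:5]=[CH2:1])[N+:8]#[C:2]C1CCCC1>>C[C:3]1=[CH:5][CH2:1][C:2](C2CCCC2)=[N:8]1`. As drawn, from left to right, this step is a 1,5-electrocyclisation of a C-vinyl nitrile ylide.

What can you read off the two sides? C2-C1 forms. C3-C5 rises to a double bond. C5-C1 drops to a single bond, and C2-N8 drops to a double bond. The drawn product has no formal charge left on C3 or N8. It holds a new five-membered ring with one nitrogen in it, and that ring carries the cyclopentyl ring and the methyl group as substituents. Which atoms make up the new ring? C3, C5, C1, C2 and N8, in that order around it.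

All of that you can see with a pencil. What stays open is where along the path the energy peaks, how far the new bond has come at that place, and how high the climb is. Those are the questions to put to the calculation.

For the numbers, charges are IAO charges and bond orders are Wiberg bond orders in the IAO basis. Likewise, energies are given in electronic energy at B3LYP-D3(BJ)/def2-SVP in the gas phase and a barrier is counted from the minimum at the reactant end of the path, unless something else is named. The path runs in one stage.

Where does the transition state lie? The transition state is reached at 33% of the stretch of the path in which the bonds change. Watch C2-C1 at that place: at 33% of the stretch of the path in which the bonds change, the electronic energy at B3LYP-D3(BJ)/def2-SVP in the gas phase is 11.5 kcal/mol above the minimum at the reactant end of the path, with C2-C1 at 2.44 Å (bond order 0.31).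

Is this transition state early or late? Early or late is judged here by the bond order: the forming bond has come 24% of its way at the transition state (early under 40%, late over 60%), which makes it early; the place on the way, in per cent of the stretch, is a second measure.

How high is the climb? In the calculation it is a barrier that comes to 11.5 kcal/mol above the minimum at the reactant end of the path, in electronic energy at B3LYP-D3(BJ)/def2-SVP in the gas phase. Beside it stands a barrier that comes to 8.8 kcal/mol above the minimum at the reactant end of the path, in electronic energy at ωB97M-V/def2-TZVP//B3LYP-D3(BJ)/def2-SVP in the gas phase.

At what place on the path does C2-C1 reach half of its change? C2-C1 reaches half of its change at 53% of the stretch of the path in which the bonds change.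

Stay with C2-C1 and go on along the path: at 98% of the stretch of the path in which the bonds change, the electronic energy at B3LYP-D3(BJ)/def2-SVP in the gas phase is 29.7 kcal/mol below the minimum at the reactant end of the path, with C2-C1 at 1.67 Å (bond order 0.95). The path goes on beyond the point at 98% of that stretch: the energy there is still 12.6 kcal/mol above the minimum at the product end of the path. The step has a -42.3 kcal/mol reaction energy between the minima at the two ends of the path, in electronic energy at B3LYP-D3(BJ)/def2-SVP in the gas phase. On the same geometries the more reliable ωB97M-V/def2-TZVP gives this step a reaction energy of -51.6 kcal/mol.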